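`[CH:3]#[N+:1][NH-:7].CNC(=O)[CH:6]=[CH2:8]`

The bonds that change here all lie in a ring of five atoms: C3, N1 and N7 from the three-atom partner `[CH:3]#[N+:1][NH-:7]`, and C6 and C8 from the alkene end of the acrylamide `CNC(=O)[CH:6]=[CH2:8]`. The whole reaction reads `[CH:3]#[N+:1][NH-:7].CNC(=O)[CH:6]=[CH2:8]>>CNC(=O)[C@H:6]1[CH:3]=[N:1][NH:7][CH2:8]1`. In the three-atom partner, C3 carries one hydrogen and is drawn with a triple bond to N1, which bears the positive formal charge; N7 at the other end carries one hydrogen and the negative formal charge. In the acrylamide, C6 is the alkene carbon that holds the methylamide group, and C8 is the methylene end.

The product `CNC(=O)[C@H:6]1[CH:3]=[N:1][NH:7][CH2:8]1` is a five-membered ring. Two bonds form: C3-C6 is a new bond, and N7-C8 is a new bond as well. The bond C3-N1 drops to a double bond, and C6-C8 drops to a single bond. The amide group stays on C6 as a spectator, and C6 becomes a stereocentre.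

That leaves a few things open which the drawings do not tell. How high is the barrier? Where on the path does the transition state lie? Do the two new bonds close as a pair, or does one end of the three-atom partner bite while the other still hangs back?

Two conventions are needed for the walk along the path. On the energies: unless something else is named, an energy here is an electronic energy at B3LYP-D3(BJ)/def2-SVP in the gas phase, and a barrier is counted from the complex of the two partners. On the bonds: bond orders are Wiberg bond orders in the IAO basis.

Start near the reactant end, and look at the two gaps between the partners, the carbon end at C6 and the nitrogen end at C8. In the calculation, 26% into the stretch of the path in which the bonds change, the electronic energy at B3LYP-D3(BJ)/def2-SVP in the gas phase stands at 10.3 kcal/mol above the complex of the two partners; C3-C6 is 2.53 Å long (bond order 0.13), N7-C8 is 2.41 Å long (0.17).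

Next, the top of the hill. The computed path has a barrier of 11.4 kcal/mol in electronic energy above the complex of the two partners at B3LYP-D3(BJ)/def2-SVP in the gas phase. A single-point energy on the same geometry gives a barrier of 11.8 kcal/mol in electronic energy above the complex of the two partners at ωB97M-V/def2-TZVP//B3LYP-D3(BJ)/def2-SVP in the gas phase. As for its place on the path, the transition state comes at 38% of the stretch of the path in which the bonds change.

Now the question of the order of the two closures. Followed from one end to the other, along the path N7-C8 and C3-C6 change together.

What remains is the product end, where the thing to look at is again the same pair of contacts, now as ring bonds, and the energy beside them. There, 99% into the stretch of the path in which the bonds change, the electronic energy at B3LYP-D3(BJ)/def2-SVP in the gas phase stands at 43.6 kcal/mol below the complex of the two partners; C3-C6 is 1.64 Å long (bond order 0.92), N7-C8 is 1.60 Å long (0.93).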